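`[CH:3]#[N+:2][O-:8].CC(=O)/[CH:4]=[CH:5]/[N:7](C)C`

C3-C5 and O8-C4 are the two bonds to make in `[CH:3]#[N+:2][O-:8].CC(=O)/[CH:4]=[CH:5]/[N:7](C)C>>CC(=O)[C@@H:4]1[O:8][N:2]=[CH:3][C@H:5]1[N:7](C)C`, and no two bonded atoms come apart. As drawn, from left to right, this step is a 1,3-dipolar cycloaddition of a nitrile oxide to an alkene. The left side has two molecules. `[CH:3]#[N+:2][O-:8]` is the nitrile oxide: C3 carries one hydrogen and a triple bond to N2, N2 bears the formal positive charge, and O8, bonded to N2, bears the formal negative charge. `CC(=O)/[CH:4]=[CH:5]/[N:7](C)C` is an open chain built on the double bond C5-C4. C4 carries one hydrogen and an acetyl group; C5 carries one hydrogen and N7, the nitrogen of a dimethylamino group. These two groups stand trans across the double bond as drawn. The right side is one molecule, `CC(=O)[C@@H:4]1[O:8][N:2]=[CH:3][C@H:5]1[N:7](C)C`, a five-membered ring of C3, C5, C4, O8 and N2 that carries no formal charge. The new bond C3-C5 ties C3 to the carbon with the dimethylamino group, and the new bond O8-C4 ties O8 to the carbon with the acetyl group. The triple bond C3-N2 has become a double bond, and C5-C4 drops to a single bond. C4 and C5 are both drawn as stereocentres. Each reaction energy is taken between the separate, relaxed molecules of the two sides; one set of geometries, optimised at B3LYP-D3(BJ)/def2-SVP, serves both levels; the comparison is of electronic energies in the gas phase. The reaction energy of this step is -26.8 kcal/mol at B3LYP-D3(BJ)/def2-SVP, -23.3 kcal/mol at B3LYP-D3(BJ)/def2-TZVP: a shift of +3.5 kcal/mol. Among the 1,539 steps counted for this class, the median shift is +4.4 kcal/mol, with eight of ten between +3.3 kcal/mol and +5.6 kcal/mol; this step is among those counted and lies inside that span. As to a further step of the class, the estimate of the reaction energy at B3LYP-D3(BJ)/def2-TZVP is the value at B3LYP-D3(BJ)/def2-SVP plus 4.4 kcal/mol, usually to within 1.2 kcal/mol, as far as that span reaches from the median; the margin is on the shift between the two levels alone, not on how accurate either level is. This step by the rule: -26.8 kcal/mol plus 4.4 kcal/mol comes to -22.4 kcal/mol, where B3LYP-D3(BJ)/def2-TZVP gives -23.3 kcal/mol; the two values lie 0.9 kcal/mol apart, inside the margin.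

How often such an estimate holds was counted on some computed cases of the class; for further cases it may hold less often.

On the same geometries the more reliable ωB97M-V/def2-TZVP gives this step a reaction energy of -35.8 kcal/mol.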